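The forecaster saw the structures, the bonds that change, the level and the medium; it saw no number of the calculation. A chemist with only a drawing on the desk is in the same seat: the drawing tells you which atoms have to move, and it is silent on what the move costs.

The reaction on the desk is `C/N=[CH:9]\[O:6][CH:7]=O>>CN=[CH2:9].O=[C:7]=[O:6]`. The starting material `C/N=[CH:9]\[O:6][CH:7]=O` carries a formyl group on O6. The same oxygen is joined to C9, the carbon that is double-bonded to the nitrogen with the methyl group. Reading the two sides against each other, C9-H7 forms, C7-H7 breaks and C9-O6 breaks, while O6-C7 rises to a double bond. The pieces that come away are the imine `[CH2:9]=NC` and carbon dioxide, `O=[C:7]=[O:6]`. The reacting atoms H7, C7, O6 and C9 make a ring of four atoms at the transition state.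

The forecaster reasoned that a hydrogen shift across so small a ring would suffer from poor overlap. It reasoned that the imine carbon and the forming carbon dioxide would help the step only a little. It expected the ring, and not those groups, to set the barrier. The forecaster argued that the small ring would demand closely matched bond changes, and it expected the hydrogen to sit roughly midway between the two carbons. The forecaster concluded that the transition state would stand in the central region of the path.

A chemist planning this step asks first what it costs. Energies are given in electronic energy at ωB97M-V/def2-TZVP//B3LYP-D3(BJ)/def2-SVP in the gas phase, unless something else is named, and a barrier is counted from the minimum at the reactant end of the path. The calculation puts the step as drawn at a barrier of 58.8 kcal/mol in electronic energy above the minimum at the reactant end of the path at ωB97M-V/def2-TZVP//B3LYP-D3(BJ)/def2-SVP in the gas phase. The blind forecast of 58.0 kcal/mol for the barrier in electronic energy above the minimum at the reactant end of the path at ωB97M-V/def2-TZVP//B3LYP-D3(BJ)/def2-SVP in the gas phase was 0.8 kcal/mol too low, which counts as a hit. For the change from `C/N=C\OC=O` to the two fragments, the computed figure is a reaction energy of -18.6 kcal/mol in electronic energy between the minima at the two ends of the path at ωB97M-V/def2-TZVP//B3LYP-D3(BJ)/def2-SVP in the gas phase.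

Now the hydrogen on its way across. The bond it leaves starts out with C7-H7 at 1.12 Å at the reactant end of the path. The optimised saddle point has C7-H7 at 1.27 Å at the transition state. The forecast of 1.38 Å for C7-H7 was 0.11 Å too long. On the receiving side, the imine settles at C9-H7 at 1.11 Å at the product end of the path. The saddle point itself has C9-H7 at 1.62 Å at the transition state. The forecast of 1.40 Å for C9-H7 was 0.22 Å too short. Set side by side, C9-H7 at the transition state, 1.62 Å, is longer than C7-H7, 1.27 Å. For the bond to the leaving oxygen, the structures show C9-O6 at 1.39 Å at the reactant end of the path and then C9-O6 at 2.07 Å at the transition state.

What moves at the saddle point? The structure has a single imaginary frequency of 868i cm-1. Of the stretching of the three forming and breaking bonds in the imaginary mode, C9-H7 makes up 65%. Of the stretching of the three forming and breaking bonds in the imaginary mode, C7-H7 makes up 30%, while of the stretching of the three forming and breaking bonds in the imaginary mode, C9-O6 makes up 5%.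

Next come the electrons, and with them the question of how far each bond has come. Bond orders are Wiberg bond orders in the IAO basis and charges are IAO charges, at B3LYP-D3(BJ)/def2-SVP. The migrating atom H7 carries 0.09 e on H7 at the reactant end of the path and then -0.01 e on H7 at the transition state. The oxygen O6 carries -0.31 e on O6 at the reactant end of the path and then -0.49 e on O6 at the transition state. The two carbons are worth a look as well: C7 has 0.41 e on C7 at the reactant end of the path and then 0.48 e on C7 at the transition state, and C9 has 0.19 e on C9 at the reactant end of the path and then 0.15 e on C9 at the transition state.

The hydrogen is held on its two sides by C9-H7 with a bond order of 0.24 and C7-H7 with a bond order of 0.58. Across the ring, the saddle point has C9-O6 with a bond order of 0.24 and O6-C7 with a bond order of 1.45. Comparing two of the breaking bonds, the bond order of C7-H7 at the transition state, 0.58, is larger than that of C9-O6, 0.24. Counted as progress, C9-H7 has made 26% of its change in bond order at the transition state, and C7-H7 has made 35% of its change in bond order. For the carbon losing its oxygen, C9-O6 has made 75% of its change in bond order. The bond changes are thus less closely matched than the forecaster expected. The three forming and breaking bonds have made 45% of their change in bond order on average. C9-O6 is further along than C9-H7 at the transition state, and at the transition state, C9-O6 is further along than C7-H7. Along the path C9-H7 lags behind C9-O6, and along the path C9-O6 changes before C7-H7. The path runs in one stage.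

That leaves the place of the saddle point on the path: the blind forecast that the transition state would be central holds: the transition state is central.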